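Which two ring closures are open to the diene `C=CC(=C)c1ccccc1` and the alkyne `O=[N+]([O-])C#CC(F)(F)F`, and how do their transition states and barriers compare?

In `c1ccc([C:5]([CH:7]=[CH2:8])=[CH2:9])cc1` the phenyl group sits on C5, an internal carbon of the diene. The methylene end C9 is bonded directly to C5, and the methylene end C8 is bonded to C7. In `O=[N+]([O-])[C:6]#[C:2]C(F)(F)F` the nitro group sits on C6 and the trifluoromethyl group on C2, and these two carbons share the triple bond.

Each end of the diene can bond to either end of the alkyne, and that is the fork. The para path, `c1ccc([C:5]([CH:7]=[CH2:8])=[CH2:9])cc1.O=[N+]([O-])[C:6]#[C:2]C(F)(F)F>>O=[N+]([O-])[C:6]1=[C:2](C(F)(F)F)[CH2:9][C:5](c2ccccc2)=[CH:7][CH2:8]1`, forms C8-C6 and C9-C2. The meta path, `c1ccc([C:5]([CH:7]=[CH2:8])=[CH2:9])cc1.O=[N+]([O-])[C:6]#[C:2]C(F)(F)F>>O=[N+]([O-])[C:6]1=[C:2](C(F)(F)F)[CH2:8][CH:7]=[C:5](c2ccccc2)[CH2:9]1`, forms C8-C2 and C9-C6. Either way a ring of six carbon atoms closes, C7-C5 rises to a double bond, and C8-C7 and C5-C9 drop to single bonds. C6-C2, triple in the alkyne, is double in both products. The drawn products differ in where the groups land: C5 stands opposite C6 in the para ring, and C9 alone lies between C5 and C6 in the meta ring.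

The forecaster reasoned that the diene would be the electron-rich partner and the alkyne the electron-poor one. The forecaster argued that the phenyl group on C5 would place the largest frontier coefficient on C9. The forecaster reasoned that the nitro group would be a far stronger acceptor than the trifluoromethyl group. The forecaster thought that the nitro group would polarize the triple bond and leave C2 as the more electrophilic carbon. Pairing these two carbons should give C9-C2, the bond of the para path. The forecaster judged that the meta pairing of C9 with C6 would be the poorer combination. The forecaster expected that the para path would have the lower barrier.

Unless the sentence names something else, read every energy as electronic energy at ωB97M-V/def2-TZVP on geometries from B3LYP-D3(BJ)/def2-SVP in the gas phase and every barrier as measured from the separated molecules. On the two barriers: the blind forecast that the para path would have the lower barrier does not hold: the barrier in electronic energy above the separated molecules at ωB97M-V/def2-TZVP//B3LYP-D3(BJ)/def2-SVP in the gas phase on the meta path, 6.3 kcal/mol, and that on the para path, 6.6 kcal/mol, are about the same.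

Now to the transition states themselves. The reacting atoms form a ring of six atoms on both paths, and the two forming bonds are the distances to look at. On the para path, C8-C6 at the para transition state, 2.59 Å, is longer than C9-C2, 2.27 Å. On the meta path, C8-C2 at the meta transition state, 2.45 Å, is longer than C9-C6, 2.36 Å.

Distances alone leave open how far the bonding has come, and the measure for that is the bond order: bond orders are Wiberg bond orders in the IAO basis, at B3LYP-D3(BJ)/def2-SVP. The mean share of their change in bond order that the two forming bonds have made at the meta transition state, 20%, and that at the para transition state, 19%, are about the same. In terms of position along the path, the transition state is early in both paths.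

The next question is how evenly the two forming bonds share that change on each path. On this point, the synchronicity at the para transition state, 0.66, is smaller than that at the meta transition state, 0.98. Bond by bond, at the meta transition state, C9-C6 and C8-C2 are about equally far along.

Back to the barriers for the verdict on the fork: the barrier in electronic energy above the separated molecules at ωB97M-V/def2-TZVP//B3LYP-D3(BJ)/def2-SVP in the gas phase of the para path and that of the meta path lie 0.3 kcal/mol apart, which counts as about the same. The meta path and the para path lie too close to name a winner.

The two products come next, with the full ring in place on each side of the fork: the reaction energy in electronic energy between the separate, relaxed molecules of the two sides at ωB97M-V/def2-TZVP//B3LYP-D3(BJ)/def2-SVP in the gas phase on the meta path, -87.6 kcal/mol, and that on the para path, -87.3 kcal/mol, are about the same. One further pair of barriers remains: the barrier in electronic energy above the separated molecules at B3LYP-D3(BJ)/def2-SVP in the gas phase on the meta path, -0.1 kcal/mol, and that on the para path, 0.3 kcal/mol, are about the same.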